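Here is the step we look at today: `C[B:8](C)[C@H:7]1[CH:2]=[CH:1][CH:4]=[C:6]1c1ccccc1F>>C[B:8](C)[C@@:6]1(c2ccccc2F)[CH:7]=[CH:2][CH:1]=[CH:4]1`. The forecaster thought of the vacant orbital on boron the moment it saw these structures. It reasoned that this orbital could overlap directly with the pi system of the ring.

Hold that thought and read the drawing with me. What sits on the left? The ring has five carbon atoms. B8 carries two methyl groups and is bonded to C7, which also bears a hydrogen. C6 is the neighbour of C7 and bears the fluorophenyl group. The double bonds are drawn at C1-C2 and C4-C6. And on the right? B8 now sits on C6 beside the fluorophenyl group, and C7 keeps its hydrogen. So B8-C6 forms and B8-C7 breaks. C7-C2 and C4-C1 rise to double bonds, while C6-C4 and C1-C2 drop to single bonds. The step drawn here, read from left to right, is a [1,5]-sigmatropic shift of a boryl group around a cyclopentadiene ring.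

How would you estimate such a step with no computer at hand? Let us walk through the forecast. The forecaster pictured boron bridging C7 and C6 as the pi system slid one position along the ring. It concluded that the shift should be an easy one. It expected contact between the methyl groups on boron and the aryl ring, and that contact should raise the barrier somewhat. The forecaster argued that the fluorophenyl group would lose its conjugation with the diene in the product. That loss should leave B8-C6 slightly shorter than B8-C7 at the transition state. The forecaster pictured boron roughly midway between C6 and C7, with both bonds stretched beyond a normal boron-carbon single bond. The forecaster concluded that the transition state would be central.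

Now to the calculation, one item at a time. How high is the climb? Unless something else is named, an energy here is an electronic energy at B3LYP-D3(BJ)/def2-TZVP on geometries from B3LYP-D3(BJ)/def2-SVP in the gas phase, and a barrier is counted from the minimum at the reactant end of the path. The calculation gives a 9.7 kcal/mol barrier in electronic energy above the minimum at the reactant end of the path at B3LYP-D3(BJ)/def2-TZVP//B3LYP-D3(BJ)/def2-SVP in the gas phase. The blind forecast of 15.0 kcal/mol for the barrier in electronic energy above the minimum at the reactant end of the path at B3LYP-D3(BJ)/def2-TZVP//B3LYP-D3(BJ)/def2-SVP in the gas phase was 5.3 kcal/mol too high. The step as a whole comes with a 6.2 kcal/mol reaction energy in electronic energy between the minima at the two ends of the path at B3LYP-D3(BJ)/def2-TZVP//B3LYP-D3(BJ)/def2-SVP in the gas phase.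

What about the lengths? The bond that breaks starts with a B8-C7 distance of 1.61 Å at the reactant end of the path and reaches a B8-C7 distance of 1.84 Å at the transition state. The forecast of 1.98 Å for B8-C7 was 0.14 Å too long, which counts as a hit. The bond that forms shows a B8-C6 distance of 1.78 Å on its way to a B8-C6 distance of 1.64 Å at the product end of the path. The blind forecast of 1.92 Å for B8-C6 at the transition state was 0.14 Å too long, which counts as a hit. Put the two next to each other: B8-C7 at the transition state, 1.84 Å, is longer than B8-C6, 1.78 Å.

How far have the bonds come, then? The charges are IAO charges and the bond orders are of Wiberg's kind, in the IAO basis, at B3LYP-D3(BJ)/def2-SVP. Take the charges for a start. At boron you go from B8 with a charge of 0.34 e at the reactant end of the path to B8 with a charge of 0.29 e at the transition state. At C7 you go from C7 with a charge of -0.24 e at the reactant end of the path to C7 with a charge of -0.19 e at the transition state. At C6 the same comparison gives C6 with a charge of 0.01 e at the reactant end of the path and C6 with a charge of -0.06 e at the transition state.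

Now the bond orders. The two bonds to boron come with a B8-C6 bond order of 0.54 and a B8-C7 bond order of 0.48. Two of the ring bonds show a C7-C2 bond order of 1.34 and a C4-C1 bond order of 1.50. The remaining two show a C6-C4 bond order of 1.21 and a C1-C2 bond order of 1.40. For the bonds to boron, B8-C6 has covered 64% of the way to its product bond order, and B8-C7 has covered 55% of the way to its product bond order. The two forming and breaking bonds have made 60% of their change in bond order on average. The blind forecast that the transition state would be central holds: the transition state is central.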